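A student asks: when people quote "the barrier" of this step, which number do they mean, given that one saddle point can carry so many?

Start with the drawing: `CCC[CH2:8][OH:6].COC(OC)[CH:2]=[O:1]>>CCC[CH:8]=[O:6].COC(OC)[CH2:2][OH:1]`. On the left, C8 carries a propyl chain, the hydroxyl oxygen O6 and H8, and H6 sits on O6. In the partner, C2 is an aldehyde carbon, double-bonded to O1, and its neighbouring carbon bears two methoxy groups. The right side has the former H8 on C2 and the former H6 on O1. So H8-C8 and O6-H6 break, H8-C2 and H6-O1 form, C8-O6 rises to a double bond and C2-O1 drops to a single bond.

As drawn, from left to right, this step is an uncatalysed transfer of two hydrogens from an alcohol to a carbonyl group.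

Two questions are open. How high is the pass between these two ends? And how does that height depend on what we choose to count?

We need a reference point to begin with. Here the level is ωB97M-V/def2-TZVP//B3LYP-D3(BJ)/def2-SVP in the gas phase, energies are told in electronic energy and a barrier is measured from the separated molecules, save where something else is named. On that footing, the step has a 24.5 kcal/mol barrier at ωB97M-V/def2-TZVP//B3LYP-D3(BJ)/def2-SVP in the gas phase, in electronic energy, above the separated molecules.

Now walk along the kinds of energy, one at a time. What becomes of that figure when the vibrations enter the count? Next on the ladder stands a 21.9 kcal/mol barrier at ωB97M-V/def2-TZVP//B3LYP-D3(BJ)/def2-SVP in the gas phase, in electronic energy with zero-point energy, above the separated molecules. One rung on, the step shows a 21.3 kcal/mol barrier at ωB97M-V/def2-TZVP//B3LYP-D3(BJ)/def2-SVP in the gas phase, in enthalpy, above the separated molecules.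

The next quantity of activation is the one that enters a rate constant: the difference between the saddle point and the starting state in the thermodynamic potential that governs change at constant temperature and pressure. For this step, the calculation gives a 33.9 kcal/mol barrier at ωB97M-V/def2-TZVP//B3LYP-D3(BJ)/def2-SVP in the gas phase, in free energy (harmonic, 1 atm), above the separated molecules. A separate treatment of the low modes yields a 35.3 kcal/mol barrier at ωB97M-V/def2-TZVP//B3LYP-D3(BJ)/def2-SVP in the gas phase, in free energy (low modes after Grimme, 1 atm), above the separated molecules. The standard state is the remaining switch: the step carries a 32.0 kcal/mol barrier at ωB97M-V/def2-TZVP//B3LYP-D3(BJ)/def2-SVP in the gas phase, in free energy (harmonic, 1 M), above the separated molecules, or a 33.4 kcal/mol barrier at ωB97M-V/def2-TZVP//B3LYP-D3(BJ)/def2-SVP in the gas phase, in free energy (low modes after Grimme, 1 M), above the separated molecules.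

What does the same saddle point cost under other methods? Here the structures stay as they are and only the method varies. On the geometries optimised at B3LYP-D3(BJ)/def2-SVP, the saddle point's and those of the minima on both sides, the barrier in electronic energy above the separated molecules in the gas phase comes to 16.4 kcal/mol at B3LYP-D3(BJ)/def2-SVP, 23.5 kcal/mol at M06-2X/def2-TZVP, 19.8 kcal/mol at ωB97X-D/def2-SVP and 24.5 kcal/mol at ωB97M-V/def2-TZVP. Two of these differences deserve a line of their own. Set against B3LYP-D3(BJ)/def2-SVP, M06-2X/def2-TZVP//B3LYP-D3(BJ)/def2-SVP raises the barrier, counted from the separated molecules, by 7.1 kcal/mol; both barriers are in electronic energy in the gas phase. Set against B3LYP-D3(BJ)/def2-SVP, ωB97X-D/def2-SVP//B3LYP-D3(BJ)/def2-SVP raises the barrier, counted from the separated molecules, by 3.4 kcal/mol; both barriers are in electronic energy in the gas phase.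

Last comes the medium: two solvents, with two continuum models each. Going from the gas phase to a conductor-like polarizable continuum model of acetonitrile at B3LYP-D3(BJ)/def2-SVP, in electronic energy, raises the barrier, counted from the separated molecules, by 1.5 kcal/mol. With the second model, going from the gas phase to the SMD (solvation model based on density) continuum model of acetonitrile at B3LYP-D3(BJ)/def2-SVP, in electronic energy, moves the barrier, counted from the separated molecules, by 0.6 kcal/mol: the two values count as about the same. In the second solvent, going from the gas phase to a conductor-like polarizable continuum model of toluene at B3LYP-D3(BJ)/def2-SVP, in electronic energy, moves the barrier, counted from the separated molecules, by 0.9 kcal/mol: the two values count as about the same. With its second model, going from the gas phase to the SMD (solvation model based on density) continuum model of toluene at B3LYP-D3(BJ)/def2-SVP, in electronic energy, moves the barrier, counted from the separated molecules, by 0.3 kcal/mol: the two values count as about the same.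

And where does the step lead, once the hydrogens have moved? The step shows a reaction energy of -5.7 kcal/mol at ωB97M-V/def2-TZVP//B3LYP-D3(BJ)/def2-SVP in the gas phase, in electronic energy, between the minima at the two ends of the path. The calculation also finds a reaction energy of -5.6 kcal/mol at B3LYP-D3(BJ)/def2-SVP in the gas phase, in electronic energy, between the minima at the two ends of the path.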